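`CC1(C)C[C:9](C)(O)[C:7]1(O)[OH:6]`

Two hydroxyl groups sit on C7, and a hydroxyl group and a methyl group sit on the neighbouring C9, in the step drawn as `CC1(C)C[C:9](C)(O)[C:7]1(O)[OH:6]>>CC(C)(C[CH:9](C)O)[C:7](O)=[O:6]`. In this step, as in every member of its class, a carbon-hydrogen bond forms, a carbon-carbon bond breaks, a hydrogen-oxygen bond breaks and a carbon-oxygen single bond becomes a double bond; the members are steps that start from one molecule, all from two public data sets and recomputed here. The sorting looks at the changing bonds and at which of them share an atom, at nothing beyond in the molecule; the members hold up to 10 non-hydrogen atoms. The reactant is a cyclobutane whose four ring carbons are C7, C9, a methylene carbon and a quaternary carbon bearing two methyl groups. Around the ring, C7 is bonded to C9 on one side and to the dimethyl carbon on the other, and the methylene carbon links the dimethyl carbon to C9. C7 is the carbon of a geminal diol: its four bonds run to C9, to the dimethyl carbon, to O6 and to the second hydroxyl oxygen. C9 is a tertiary alcohol carbon, bonded to C7, the methylene carbon, the methyl carbon and its hydroxyl oxygen. Neither C7 nor C9 bears a hydrogen atom in the reactant. O6 carries H6, and the connection from H6 to C9 runs through O6 and C7. Four bonds change between these named atoms. C9-C7, a bond of the ring, breaks. O6-H6 breaks. C9-H6 forms, and C7-O6 rises to a double bond. At the saddle point, the reacting atoms C9, C7, O6 and H6 form a ring of four atoms. The product is an open-chain hydroxy acid: C7 is now the carbon of a carboxylic acid group with O6 as its carbonyl oxygen, and C9 is a secondary alcohol carbon bearing the former H6. In this class one molecule passes through the saddle point; its barriers here are measured from the minimum at the reactant end of the path, at B3LYP-D3(BJ)/def2-SVP, gas phase, on that level's own geometries and harmonic frequencies. The energy that vibrations keep at absolute zero, the zero-point energy, differs between starting point and saddle point: that difference is added to the electronic barrier. This step's barrier is 62.8 kcal/mol in electronic energy and 59.5 kcal/mol with zero-point energy: a correction of -3.3 kcal/mol. -4.9 kcal/mol is the median correction over 191 of the class's steps, and -5.7 kcal/mol to -3.9 kcal/mol holds four in five of them; the step told here lies over that range. To estimate a further step of this class, take 4.9 kcal/mol off its electronic barrier and expect to be within 1.0 kcal/mol, as for at least four in five counted steps. On this step the rule predicts 57.9 kcal/mol, the calculation finds 59.5 kcal/mol, 1.6 kcal/mol away, outside the margin.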